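Bonds to make and break, read off `CC(O)([CH:3]=[O:7])[CH:2](N)[OH:1]>>CC(O)([CH2:3][OH:7])[C:2](N)=[O:1]`: C3-H2 and O7-H1 form, C2-H2 and O1-H1 break. The class of this step gathers steps that start from one molecule, drawn from two public data sets and recomputed at one level, in each of which, as here, a carbon-hydrogen bond forms, a hydrogen-oxygen bond forms, a carbon-hydrogen bond breaks, a hydrogen-oxygen bond breaks, a carbon-oxygen single bond becomes a double bond and a carbon-oxygen double bond becomes a single bond. The class takes in which changing bonds share an atom and leaves out all else in a structure; in size the members go up to 10 non-hydrogen atoms.

Now the molecule, for my own later reference. The reactant is open-chain and built on one unlabelled carbon, which bears a methyl group, a hydroxyl group and the two reacting carbons, C3 and C2. C3 is the carbon of an aldehyde group: it bears one hydrogen and is double-bonded to O7. C2 bears an amino group, the hydrogen H2 and the oxygen O1, and O1 carries the hydrogen H1. C2 and C3 share no bond; the unlabelled carbon links them. H2 is the hydrogen exchanged between C2 and C3, and H1 is the one exchanged between O1 and O7, all in the same step. C2-O1 rises to a double bond and C3-O7 drops to a single bond. At the saddle point the reacting atoms form a ring of six atoms: the two carbons, the two oxygens, H2 and H1. New in the product: C2 is the carbonyl carbon of a primary amide, bearing the amino group and O1, and C3 is an alcohol carbon, bearing two hydrogens, one of them the former H2, and the hydroxyl oxygen O7 with the former H1.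

B3LYP-D3(BJ)/def2-SVP for energies, geometries and harmonic frequencies alike, an ideal gas at 298.15 K and 1 atm; in this class one molecule passes through the saddle point, and barriers count from the minimum at the reactant end of the path. A free energy of activation holds more than the electronic barrier: the changes in zero-point energy and thermal enthalpy, and the entropy change times minus the temperature. The electronic barrier of this step, 38.2 kcal/mol, becomes 36.2 kcal/mol in free energy: the correction amounts to -2.0 kcal/mol. Counted over 76 of the class's steps, the correction has a median of -3.2 kcal/mol; the middle four fifths reach from -4.3 kcal/mol to -2.5 kcal/mol; the step told here lies over that range. An estimate for a further step of the class: its electronic barrier with 3.2 kcal/mol taken off, give or take 1.1 kcal/mol; at least four counted steps in five bear that out. On this step the rule predicts 35.0 kcal/mol, the calculation finds 36.2 kcal/mol, 1.2 kcal/mol away, outside the margin.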